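What has to happen in `C[C:7](C)=[S+:5][O-:8].C1COC([C:4]#[CH:3])O1>>C[C:7]1(C)[S:5][O:8][C:4](C2OCCO2)=[CH:3]1`, and how far does its barrier depend on the way it is computed?

Two bonds have to be made, C7-C3 and O8-C4. C7-S5 drops to a single bond, and C3-C4 drops to a double bond. As drawn, from left to right, this step is a 1,3-dipolar cycloaddition of a sulfine (a thiocarbonyl oxide) to an alkyne.

Take the partners one at a time. The sulfine `C[C:7](C)=[S+:5][O-:8]` has two methyl groups on C7, and C7 is double-bonded to S5. S5 bears a formal positive charge and is joined to O8, which bears a formal negative charge. The alkyne `C1COC([C:4]#[CH:3])O1` is terminal: C3 carries one hydrogen, and C4 carries a five-membered dioxolane ring, attached through the ring carbon that stands between its two oxygens.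

New in the product `C[C:7]1(C)[S:5][O:8][C:4](C2OCCO2)=[CH:3]1` is a five-membered ring through C7, S5, O8, C4 and C3. S5 and O8 are formally neutral now, C7 is a saturated carbon, and C4 bears both O8 and the dioxolane ring on the ring's double bond.

Barriers from the complex of the two partners, in electronic energy, in the gas phase, on geometries optimised at B3LYP-D3(BJ)/def2-SVP. This step's barrier reads 22.0 kcal/mol at B3LYP-D3(BJ)/def2-SVP and 26.2 kcal/mol at B3LYP-D3(BJ)/def2-TZVP, a move by +4.2 kcal/mol. For that change the class's median is +4.8 kcal/mol over 50 steps computed alike; eight of ten lie between +3.8 kcal/mol and +5.7 kcal/mol; this step lies inside that span. What carries over to a next step computed alike is the barrier at B3LYP-D3(BJ)/def2-SVP plus the class's median, with an allowance of 1.0 kcal/mol, as an estimate of the barrier at B3LYP-D3(BJ)/def2-TZVP: the sum lay that near in eight of ten or more of the steps counted. With nothing added this step's barriers at B3LYP-D3(BJ)/def2-SVP and at B3LYP-D3(BJ)/def2-TZVP lie 4.2 kcal/mol apart; adding the median gives 26.8 kcal/mol and leaves 0.6 kcal/mol: within the allowance. This step is itself among the 50 steps counted.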